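`CC(=O)c1ccc([N:2]([SiH3:5])[C:6](C)=[O:4])cc1`

Three groups sit on N2 in the reactant: the silyl group around Si5, the acyl carbon C6 and a six-membered benzene ring. That ring carries an acetyl group para to N2, and the carbonyl group of this acetyl is drawn alike on both sides of the reaction. C6 bears a methyl group and a double bond to O4. Si5 carries three hydrogens and has N2 as its one heavy neighbour. The four reacting atoms thus form a chain, Si5, N2, C6, O4, with Si5 at one end and O4 at the other.

The reaction as drawn is `CC(=O)c1ccc([N:2]([SiH3:5])[C:6](C)=[O:4])cc1>>CC(=O)c1ccc(/[N:2]=[C:6](\C)[O:4][SiH3:5])cc1`. As drawn, from left to right, this step is a 1,3-shift of a silyl group from nitrogen to oxygen.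

Setting the two sides against each other, Si5-O4 forms and Si5-N2 breaks. N2-C6 rises to a double bond, and C6-O4 drops to a single bond. On the product side, N2 has a double bond to C6 and a single bond to the ring, and O4 has two single bonds, one to C6 and one to Si5. The methyl group stays on C6 and the ring stays on N2 in the drawing. The three hydrogens on Si5 travel with it, and no bond to them appears among the drawn changes.

Two conventions apply from here on. By bond order is meant the Wiberg bond order in the IAO basis, by charge the IAO charge. The level is B3LYP-D3(BJ)/def2-SVP in the gas phase and the energies are given in electronic energy, unless something else is named; a barrier is counted from the minimum at the reactant end of the path.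

Along the path, the atom to look at is Si5, with its contacts to O4 and N2. At what distances from these two atoms does Si5 stand partway up the climb, and what energy goes with them? At 25% of the stretch of the path in which the bonds change the electronic energy at B3LYP-D3(BJ)/def2-SVP in the gas phase is 6.8 kcal/mol above the minimum at the reactant end of the path, with Si5-O4 at 2.12 Å (bond order 0.25), Si5-N2 at 1.91 Å (0.65).

Where does the transition state lie? The transition state lies at 43% of the stretch of the path in which the bonds change. Judged by how far the bond changes have come, the transition state is central. The path runs in one stage.

How high does the transition state stand? The calculation gives a barrier of 11.6 kcal/mol in electronic energy above the minimum at the reactant end of the path at B3LYP-D3(BJ)/def2-SVP in the gas phase. Beside it stands a barrier of 10.3 kcal/mol in electronic energy above the minimum at the reactant end of the path at ωB97M-V/def2-TZVP//B3LYP-D3(BJ)/def2-SVP in the gas phase.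

And at the close of the stretch in which the bonds change, what distances separate Si5 from O4 and N2? At 100% of the stretch of the path in which the bonds change the electronic energy at B3LYP-D3(BJ)/def2-SVP in the gas phase is 3.5 kcal/mol above the minimum at the reactant end of the path, with Si5-O4 at 1.74 Å (bond order 0.70), Si5-N2 at 2.58 Å (0.11). For the step as a whole, the calculation finds a 1.7 kcal/mol reaction energy in electronic energy between the minima at the two ends of the path at B3LYP-D3(BJ)/def2-SVP in the gas phase.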